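Study notes on one step, frontier orbitals of the two partners up front. Partner A is `[CH:9]#[C:8]CC(C)(C)C`, which bears C8 and C9, and partner B is `C[S:5][OH:2]`, which bears O2, H2 and S5. The ladder starts with the HOMO of partner A at -7.3 eV at B3LYP-D3(BJ)/def2-SVP and the LUMO of partner A at 0.9 eV at B3LYP-D3(BJ)/def2-SVP. Beside these stand the HOMO of partner B at -6.1 eV at B3LYP-D3(BJ)/def2-SVP and the LUMO of partner B at -0.1 eV at B3LYP-D3(BJ)/def2-SVP. Which way can electrons flow between the two molecules? Crossing the ladder both ways, the gap from the HOMO of partner A to the LUMO of partner B at B3LYP-D3(BJ)/def2-SVP, 7.2 eV, and the gap from the HOMO of partner B to the LUMO of partner A at B3LYP-D3(BJ)/def2-SVP, 7.0 eV, are about the same, which leaves the direction open for now.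

Now the drawn step: `CC(C)(C)C[C:8]#[CH:9].C[S:5][OH:2]>>CC(C)(C)C/[CH:8]=[CH:9]/[S@:5](C)=[O:2]`. The step drawn here, read from left to right, is a syn addition of a sulfenic acid to an alkyne over five centres, giving the vinyl sulfoxide.

Reading the structures: C8 is the inner alkyne carbon and carries a methylene group with a tert-butyl group on it. C9 is the terminal carbon and keeps its own hydrogen. S5 carries a methyl group and O2, and O2 carries H2. Two bonds form, C8-H2 and C9-S5, and one breaks, O2-H2. C8-C9 is drawn triple on the left and double on the right, and O2-S5 is drawn single on the left and double on the right. Open questions for me: how far has each bond come at the saddle point, does the hydrogen move in step with anything, and which partner gives electrons?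

Geometry next. The optimised saddle point has C8-H2 at 1.45 Å and C9-S5 at 2.33 Å and O2-H2 at 1.17 Å at the transition state. For reference, the path also has O2-H2 at 0.98 Å at the reactant end of the path, C8-H2 at 1.10 Å at the product end of the path and C9-S5 at 1.82 Å. By bond order is meant the Wiberg bond order in the IAO basis, by charge the IAO charge, at B3LYP-D3(BJ)/def2-SVP. In those terms, C8-H2 has made 38% of its change in bond order at the transition state, C9-S5 has made 48% of its change in bond order and O2-H2 has made 39% of its change in bond order. The overall figure: the three forming and breaking bonds have made 41% of their change in bond order on average. This is a central transition state. The path runs in one stage.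

What about the two bonds at H2? Along the path O2-H2 and C8-H2 change together, and at the transition state, O2-H2 and C8-H2 are about equally far along. The saddle point carries a single imaginary frequency of 950i cm-1. Within that motion, C8-H2 makes up 55% of the stretching of the three forming and breaking bonds in the imaginary mode, O2-H2 makes up 45% of the stretching of the three forming and breaking bonds in the imaginary mode and C9-S5 makes up 1% of the stretching of the three forming and breaking bonds in the imaginary mode.

Back to the electrons: who gives? In the calculation, partner B has given up 0.18 e of charge at the transition state and partner A has taken up 0.18 e of charge at the transition state. On sulfur, the charges are 0.32 e on S5 at the reactant end of the path and 0.64 e on S5 at the transition state. On the carbon receiving the hydrogen, they are -0.02 e on C8 at the reactant end of the path and -0.17 e on C8 at the transition state.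

Energies now, and a note on the convention: unless something else is named, an energy here is an electronic energy at ωB97M-V/def2-TZVP on geometries from B3LYP-D3(BJ)/def2-SVP in the gas phase and a barrier is counted from the separated molecules. What does it cost to bend each partner into shape? The electronic distortion energy of partner B at B3LYP-D3(BJ)/def2-SVP in the gas phase, 20.1 kcal/mol, is larger than that of partner A, 18.6 kcal/mol. Set against that bending is an electronic interaction energy of -28.0 kcal/mol between the two distorted partners at the transition state at B3LYP-D3(BJ)/def2-SVP in the gas phase. How high is the step? The calculation gives a barrier that comes to 16.2 kcal/mol above the separated molecules, in electronic energy at ωB97M-V/def2-TZVP//B3LYP-D3(BJ)/def2-SVP in the gas phase. And where does it end? The two sides are separated by a reaction energy that comes to -29.6 kcal/mol between the separate, relaxed molecules of the two sides, in electronic energy at ωB97M-V/def2-TZVP//B3LYP-D3(BJ)/def2-SVP in the gas phase.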